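Let us put the step on the board: `N#CC[N:8]=[N+:1]=[N-:9].N#C[CH:6]=[CH2:5]>>N#CC[N:8]1[N:1]=[N:9][C@@H:6](C#N)[CH2:5]1`.

Two bonds have to form, N8-C5 and N9-C6. N8-N1 drops to a single bond, and C5-C6 drops to a single bond. Reading along the azide, N8 carries the methylene with its cyano group, N1 is the central nitrogen and N9 is the terminal one. On the alkene, C6 holds the second cyano group and C5 is the bare methylene end. So N9 has to reach the substituted carbon, and N8 has to reach the methylene end.

As drawn, from left to right, this step is a 1,3-dipolar cycloaddition of an azide to an alkene.

At the saddle point the reacting atoms N8, N1, N9, C6 and C5 form a ring. We found that saddle point and the minima on both sides by optimising at B3LYP-D3(BJ)/def2-SVP, and every other level on our board is a single point on those geometries. What barrier does each level give for this one saddle point? And how far does each number stand from the one we began with?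

Barriers are counted from the separated molecules; unless something else is named they are given in electronic energy, in the gas phase, at B3LYP-D3(BJ)/def2-SVP.

We begin the column with an 11.8 kcal/mol barrier in electronic energy above the separated molecules at B3LYP-D3(BJ)/def2-SVP in the gas phase. Now the single points, taking one functional at a time and, within it, one basis set after the other. The first line of the column carries a 14.7 kcal/mol barrier in electronic energy above the separated molecules at M06-2X/6-31G(d)//B3LYP-D3(BJ)/def2-SVP in the gas phase. Beneath it we write a 19.4 kcal/mol barrier in electronic energy above the separated molecules at M06-2X/def2-TZVP//B3LYP-D3(BJ)/def2-SVP in the gas phase. The column closes with a 16.8 kcal/mol barrier in electronic energy above the separated molecules at ωB97X-D/6-311+G(d,p)//B3LYP-D3(BJ)/def2-SVP in the gas phase.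

Let us start a second column for the other end of the step, the product against the two reactants. What does each level give there? The calculation starts us off with a -24.5 kcal/mol reaction energy in electronic energy between the separate, relaxed molecules of the two sides at B3LYP-D3(BJ)/def2-SVP in the gas phase. Under that entry goes a -32.0 kcal/mol reaction energy in electronic energy between the separate, relaxed molecules of the two sides at M06-2X/6-31G(d)//B3LYP-D3(BJ)/def2-SVP in the gas phase. The next entry is a -24.9 kcal/mol reaction energy in electronic energy between the separate, relaxed molecules of the two sides at M06-2X/def2-TZVP//B3LYP-D3(BJ)/def2-SVP in the gas phase. To finish the column we have a -28.1 kcal/mol reaction energy in electronic energy between the separate, relaxed molecules of the two sides at ωB97X-D/6-311+G(d,p)//B3LYP-D3(BJ)/def2-SVP in the gas phase.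

Back to the barrier, and to the differences from the level of the geometry, with the single points in the same order.

Going from B3LYP-D3(BJ)/def2-SVP to M06-2X/6-31G(d)//B3LYP-D3(BJ)/def2-SVP, in electronic energy in the gas phase, raises the barrier, counted from the separated molecules, by 2.9 kcal/mol. For the next single point, going from B3LYP-D3(BJ)/def2-SVP to M06-2X/def2-TZVP//B3LYP-D3(BJ)/def2-SVP, in electronic energy in the gas phase, raises the barrier, counted from the separated molecules, by 7.6 kcal/mol. And for the remaining one, going from B3LYP-D3(BJ)/def2-SVP to ωB97X-D/6-311+G(d,p)//B3LYP-D3(BJ)/def2-SVP, in electronic energy in the gas phase, raises the barrier, counted from the separated molecules, by 5.0 kcal/mol.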